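Picture what the forecaster had in hand: the drawn structures, the list of bonds that change, and the question. What was missing? Every number of the calculation. You are in the same position for the next minute, so look at the reaction yourself: `C[C:2](C)([OH:4])[C@@H:6](O)[CH:3]=O>>C[C:2](C)=[CH:6]O.O=[CH:3][OH:4]`.

Read the reactant `C[C:2](C)([OH:4])[C@@H:6](O)[CH:3]=O`. C2 bears two methyl groups and the hydroxyl oxygen O4. Its neighbour C6 bears a hydroxyl group of its own and the formyl carbon C3. On the product side you find the enol `C[C:2](C)=[CH:6]O` and formic acid, `O=[CH:3][OH:4]`. Which bonds must change? C3-O4 forms, C6-C3 breaks, C2-O4 breaks, and C2-C6 rises to a double bond. The reacting atoms C2, C6, C3 and O4 make a ring of four atoms at the transition state.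

How did the forecaster get from there to a barrier? The forecaster reasoned that a four-membered ring of reacting atoms would be costly for a neutral closed-shell molecule. It thought that several features should ease the cost. The tertiary C2 could carry positive character as its bond to O4 stretches. The hydroxyl group on C6 was expected to feed the developing double bond, and the formyl carbon was expected to take up the oxygen lone pair readily. Even with that help the forecaster expected a barrier in the high range.

And the geometry? The forecaster argued that C2-O4 should be strongly stretched, since a tertiary centre would tolerate ionisation. It reasoned that O4 should already sit fairly close to C3, since the carbonyl carbon would have to receive the hydroxyl while C6-C3 loosens. With one bond expected to be largely broken, the new one only partly made and the two sides thought to lie close in energy, the forecaster judged the transition state to be central.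

The RGD1 data set reports no path followed from this saddle point at a DFT level; it assigned the saddle point to this reaction with a trained classifier. The saddle point and the energies are the set's: electronic energies at B3LYP-D3/TZVP in the gas phase, each side as the set optimised it, each molecule on its own. Ours, at B3LYP-D3(BJ)/def2-SVP on the set's geometries, are the bond orders (Wiberg, IAO basis) and the IAO charges.

Take the new bond to begin with. The optimised saddle point has C3-O4 at 1.61 Å at the transition state. On that distance, the forecast of 1.75 Å for C3-O4 was 0.14 Å too long, which counts as a hit. Now the bond between the tertiary carbon and its oxygen: the same structure shows C2-O4 at 2.08 Å. The forecast of 2.10 Å for C2-O4 was 0.02 Å too long, which counts as a hit. The third changing bond appears as C6-C3 at 1.72 Å.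

How far has each bond come? Lengths alone do not tell you, so turn to the bond orders, where you find C3-O4 with a bond order of 0.66 and C2-O4 with a bond order of 0.26. As shares of the whole change, C3-O4 has made 58% of its change in bond order, and C2-O4 has made 72% of its change in bond order. What about the carbon-carbon bond that breaks? C6-C3 has made 30% of its change in bond order. At the transition state, C2-O4 is further along than C6-C3, and C3-O4 is further along than C6-C3 at the transition state. Pooling the three, on average the three forming and breaking bonds stand at 53% of their change in bond order at the transition state. Where the saddle point stands between the two sides: the blind forecast that the transition state would be central holds: the saddle point is central.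

Now the energies, and you can begin with the balance of the two sides. The step has a reaction energy that comes to 8.7 kcal/mol. At this level, the separate products lie further above the reactant than the forecaster's guess of two sides close in energy suggested. For the way back the calculation gives a reverse barrier above the separate products that comes to 44.8 kcal/mol. And how high is the forward climb? It comes out as a barrier above the reactant that comes to 53.5 kcal/mol. Against this number, the blind forecast of 70.0 kcal/mol for the barrier was 16.5 kcal/mol too high.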